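As drawn, the ylide `[CH2-:5]/[N+:6](C)=[CH:1]\CC` carries an ethyl group on C1, a methyl group on N6 and two hydrogens on C5. Its partner, the alkyne `[CH:9]#[C:3]c1cccnc1`, carries a pyridyl ring on C3 and a hydrogen on C9. The second ylide, `[CH2:1]=[N+:6]([CH2-:5])C`, has a hydrogen on C1 in place of the ethyl group, and nothing else in the pair differs. The reaction of the ethyl member is drawn as `CC/[CH:1]=[N+:6](/C)[CH2-:5].c1cncc([C:3]#[CH:9])c1>>CC[C@@H:1]1[N:6](C)[CH2:5][C:3](c2cccnc2)=[CH:9]1`. Two bonds form, C1-C9 and C5-C3, and a ring of five atoms closes. In the drawing, C1-N6 drops to a single bond, and C9-C3, a triple bond in the alkyne, is a double bond in the ring. The group that varies therefore stands directly on an atom that gains a bond.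

The forecaster reasoned that the ethyl group would act in two opposing ways on the ylide. A weak donor on C1 should raise the occupied frontier orbital of the ylide and should lower the barrier a little. The forecaster expected a penalty as well, because C1 would pyramidalize and would push the ethyl group toward the hydrogen on C9. It judged that this penalty would outweigh the electronic benefit. It reasoned that the ethyl group would face the small end of the alkyne, and that the penalty would stay small. The forecaster concluded that the hydrogen member would have the lower barrier. It guessed a size for the gap as well.

Read every energy as electronic energy at ωB97M-V/def2-TZVP on geometries from B3LYP-D3(BJ)/def2-SVP in the gas phase unless the sentence names something else, and every barrier as measured from the separated molecules. The blind forecast that the hydrogen member would have the lower barrier holds: the barrier in electronic energy above the separated molecules at ωB97M-V/def2-TZVP//B3LYP-D3(BJ)/def2-SVP in the gas phase for the ethyl member, 1.1 kcal/mol, is higher than that for the hydrogen member, -1.1 kcal/mol. Next, the size of the effect. The blind forecast of 1.5 kcal/mol for the gap by which the hydrogen member would lie below the other, both barriers taken in electronic energy above the separated molecules at ωB97M-V/def2-TZVP//B3LYP-D3(BJ)/def2-SVP in the gas phase, came out 0.7 kcal/mol too small, which counts as a hit. Written as one difference between the two members, the barrier in electronic energy above the separated molecules at ωB97M-V/def2-TZVP//B3LYP-D3(BJ)/def2-SVP in the gas phase of the ethyl member lies 2.2 kcal/mol above that of the hydrogen member.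

Each member's transition state comes next. The bond orders are of Wiberg's kind, in the IAO basis, at B3LYP-D3(BJ)/def2-SVP. The bond at the varied carbon is C1-C9, and the bond at the other end of the ylide is C5-C3. Taken bond by bond, the two members are about the same in the mean share of their change in bond order that the two forming bonds have made, the share of its change in bond order that C1-C9 has made, the share of its change in bond order that C5-C3 has made and the synchronicity, all at the transition state. Along the path, the transition state is early in both members.

The step ends in the five-membered rings of `CC[C@H]1C=C(c2cccnc2)CN1C` and `CN1CC=C(c2cccnc2)C1`. For these two products, the reaction energy in electronic energy between the separate, relaxed molecules of the two sides at ωB97M-V/def2-TZVP//B3LYP-D3(BJ)/def2-SVP in the gas phase for the hydrogen member, -87.7 kcal/mol, is lower than that for the ethyl member, -86.6 kcal/mol.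

One further comparison remains, on the energies of the geometry calculation itself: the barrier in electronic energy above the separated molecules at B3LYP-D3(BJ)/def2-SVP in the gas phase for the hydrogen member, -4.6 kcal/mol, is lower than that for the ethyl member, -3.1 kcal/mol.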